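`[BH3-:9][NH3+:6].C[C@H](c1ccc(Br)cc1)[CH:8]=[O:4]>>[BH2:9][NH2:6].C[C@H](c1ccc(Br)cc1)[CH2:8][OH:4]`

`[BH3-:9][NH3+:6].CC(C)O[C@H](C)[CH:8]=[O:4]>>[BH2:9][NH2:6].CC(C)O[C@H](C)[CH2:8][OH:4]`

One class holds both reactions shown: taken from left to right as drawn, either one is a transfer of two hydrogens from an amine borane to a carbonyl group.

Same in the 4-bromophenyl member and the isopropoxy member: the left-hand side is the amine borane plus an aldehyde, and the same six atoms take part, namely H6, H9, O4, N6, C8 and B9. On that side N6 has the positive formal charge and B9 the negative one, H6 is on N6, H9 is on B9, and C8 is the aldehyde carbon with O4 as its oxygen. The right-hand side of each reaction is two neutral molecules. One has B9 bonded to N6, with two hydrogens on each of these atoms. The other is an alcohol, with O4 as its hydroxyl oxygen and two hydrogens on C8. New on the right-hand side are H6-O4 and H9-C8. Gone from the left-hand side are H6-N6 and B9-H9. C8-O4 drops to a single bond.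

One group differs. The 4-bromophenyl member has a 4-bromophenyl ring, bonded through a ring carbon. The isopropoxy member has an isopropoxy group, bonded through its own unlabelled oxygen. On both sides of each reaction, the group is bonded to the carbon next to C8, with that one carbon between the group and C8.

Reactants and products keep their gas-phase structures, and the solvent model is applied to these in a single-point calculation; reaction energies are ranked with their signs, the more negative being the lower, and not ranked at 1.0 kcal/mol or less apart; for both members the reaction energy is taken between the separate, relaxed molecules of the two sides, right-hand side less left-hand side; only the medium changes; the reaction energies stay electronic and at B3LYP-D3(BJ)/def2-SVP.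

In the gas phase, -22.6 kcal/mol is computed as the reaction energy of the 4-bromophenyl member, -26.2 kcal/mol as that of the isopropoxy member; the difference comes to 3.6 kcal/mol, and the lower value belongs to the isopropoxy member.

In a conductor-like polarizable continuum model of acetonitrile the 4-bromophenyl member shows a reaction energy of -11.4 kcal/mol, the isopropoxy member one of -15.2 kcal/mol; the difference comes to 3.8 kcal/mol, and the lower value belongs to the isopropoxy member.

On paper, the isopropoxy member's reaction forwards and the 4-bromophenyl member's backwards add up to an exchange, whose energy is the isopropoxy member's reaction energy less the 4-bromophenyl member's.

As the medium changes, the 4-bromophenyl member's reaction energy shifts by +11.2 kcal/mol, the isopropoxy member's by +11.0 kcal/mol; the difference reads -3.6 kcal/mol in the gas phase and -3.8 kcal/mol in the conductor-like model of acetonitrile and so changes by 0.2 kcal/mol.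

In this class, where 271 pairs of 249 reactions are counted, 0.6 kcal/mol is the median size of a difference's change, 10.4 kcal/mol that of a reaction energy's shift; in eight pairs out of ten the change is 1.3 kcal/mol or less; for the 198 pairs that can be ranked in the gas phase, the ranking in the conductor-like model of acetonitrile is the same in 183, reversed in 1 and too close to call in 14; this pair is part of that count.

If a further pair from the class is to be judged, take the difference in the conductor-like model of acetonitrile to be its value in the gas phase: within 1.3 kcal/mol of that value eight times out of ten; the ranking is kept in 183 of 198 ranked pairs; one reaction energy alone shifts by 10.4 kcal/mol in the median, at least double the 0.6 kcal/mol of a difference; the accuracy of the continuum model is not what these counts test.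

Carried over unchanged, this pair's difference would be off by 0.2 kcal/mol, within the 1.3 kcal/mol allowed; in the gas phase as in the conductor-like model of acetonitrile, the lower reaction energy belongs to the isopropoxy member.

How often such an estimate holds was counted on some computed cases of the class; for further cases it may hold less often.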